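`COc1cccc([C:6]2=[C:9](C)[CH2:1][S@@:8](=O)[O:5][CH2:2]2)c1`

Look at the ring of atoms in which the bonds change: C1, C9, C6, C2, O5 and S8, six members in all. S8 bears a second oxygen outside the ring, C9 bears a methyl group, and C6 bears the aryl ring with its methoxy group. Here is the step: `COc1cccc([C:6]2=[C:9](C)[CH2:1][S@@:8](=O)[O:5][CH2:2]2)c1>>COc1cccc([C:6]([C:9](C)=[CH2:1])=[CH2:2])c1.O=[S:8]=[O:5]`. As drawn, from left to right, this step is a retro-hetero-Diels-Alder loss of sulfur dioxide from a sultine to a diene.

What has to happen? C1-S8 breaks and C2-O5 breaks, so the ring opens at two places. C1-C9 rises to a double bond, C6-C2 rises to a double bond, C9-C6 drops to a single bond, and O5-S8 rises to a double bond. That leaves you with questions. How high is the saddle point between these two ends? And when somebody quotes "the barrier", which number do they mean?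

Take that second question slowly, and fix a convention: what follows is electronic energy at ωB97M-V/def2-TZVP on geometries from B3LYP-D3(BJ)/def2-SVP in the gas phase wherever nothing else is named, with each barrier counted from the reactant at its lowest located minimum. Start from the bare electronic energy, where the calculation has a 22.0 kcal/mol barrier in electronic energy above the reactant at its lowest located minimum at ωB97M-V/def2-TZVP//B3LYP-D3(BJ)/def2-SVP in the gas phase. What happens once vibrations enter? With zero-point energy counted, the same saddle point carries a 20.4 kcal/mol barrier in electronic energy with zero-point energy above the reactant at its lowest located minimum at ωB97M-V/def2-TZVP//B3LYP-D3(BJ)/def2-SVP in the gas phase. The enthalpy of activation is the enthalpy of the saddle point minus that of the reactant: electronic energy plus zero-point and thermal energy at each end. On that footing you find a 20.4 kcal/mol barrier in enthalpy above the reactant at its lowest located minimum at ωB97M-V/def2-TZVP//B3LYP-D3(BJ)/def2-SVP in the gas phase. Free energy comes next, and here you meet a 21.4 kcal/mol barrier in free energy (harmonic, 1 atm) above the reactant at its lowest located minimum at ωB97M-V/def2-TZVP//B3LYP-D3(BJ)/def2-SVP in the gas phase. What about the low modes? Treated the other way, they bring a 20.9 kcal/mol barrier in free energy (low modes after Grimme, 1 atm) above the reactant at its lowest located minimum at ωB97M-V/def2-TZVP//B3LYP-D3(BJ)/def2-SVP in the gas phase. And the standard state? Move it and you read a 21.4 kcal/mol barrier in free energy (harmonic, 1 M) above the reactant at its lowest located minimum at ωB97M-V/def2-TZVP//B3LYP-D3(BJ)/def2-SVP in the gas phase. With both choices made, the calculation has a 20.9 kcal/mol barrier in free energy (low modes after Grimme, 1 M) above the reactant at its lowest located minimum at ωB97M-V/def2-TZVP//B3LYP-D3(BJ)/def2-SVP in the gas phase.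

Now hold the structures still and swap the method. Keeping the structures of the saddle point and of the minima on both sides as B3LYP-D3(BJ)/def2-SVP gave them, the barrier in electronic energy above the reactant at its lowest located minimum in the gas phase is 16.9 kcal/mol at B3LYP-D3(BJ)/def2-SVP, 25.8 kcal/mol at M06-2X/6-31G(d), 19.5 kcal/mol at PBE0-D3(BJ)/def2-TZVP, 25.0 kcal/mol at ωB97X-D/def2-SVP and 22.0 kcal/mol at ωB97M-V/def2-TZVP. How does each compare with the method that made the geometries? Set against B3LYP-D3(BJ)/def2-SVP, M06-2X/6-31G(d)//B3LYP-D3(BJ)/def2-SVP raises the barrier, counted from the reactant at its lowest located minimum, by 8.9 kcal/mol, both in electronic energy in the gas phase. In the same comparison, set against B3LYP-D3(BJ)/def2-SVP, PBE0-D3(BJ)/def2-TZVP//B3LYP-D3(BJ)/def2-SVP raises the barrier, counted from the reactant at its lowest located minimum, by 2.6 kcal/mol, both in electronic energy in the gas phase. Likewise, set against B3LYP-D3(BJ)/def2-SVP, ωB97X-D/def2-SVP//B3LYP-D3(BJ)/def2-SVP raises the barrier, counted from the reactant at its lowest located minimum, by 8.1 kcal/mol, both in electronic energy in the gas phase.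

What does a continuum around the molecule do? For one solvent, going from the gas phase to a conductor-like polarizable continuum model of acetonitrile at B3LYP-D3(BJ)/def2-SVP, in electronic energy, moves the barrier, counted from the reactant at its lowest located minimum, by 0.6 kcal/mol, which counts as about the same, and going from the gas phase to the SMD (solvation model based on density) continuum model of acetonitrile at B3LYP-D3(BJ)/def2-SVP, in electronic energy, moves the barrier, counted from the reactant at its lowest located minimum, by 0.9 kcal/mol, which counts as about the same. For the other, going from the gas phase to a conductor-like polarizable continuum model of toluene at B3LYP-D3(BJ)/def2-SVP, in electronic energy, moves the barrier, counted from the reactant at its lowest located minimum, by 0.4 kcal/mol, which counts as about the same, and going from the gas phase to the SMD (solvation model based on density) continuum model of toluene at B3LYP-D3(BJ)/def2-SVP, in electronic energy, moves the barrier, counted from the reactant at its lowest located minimum, by 0.9 kcal/mol, which counts as about the same.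

And where does the step lead? The path ends with a 3.9 kcal/mol reaction energy in electronic energy between the minima at the two ends of the path at B3LYP-D3(BJ)/def2-SVP in the gas phase. The step closes with a 2.8 kcal/mol reaction energy in electronic energy between the minima at the two ends of the path at ωB97M-V/def2-TZVP//B3LYP-D3(BJ)/def2-SVP in the gas phase.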